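Both paths start from the same two molecules, and a sceptic begins with what nobody can dispute: what the drawn structures show. One molecule is the nitrone `C/[CH:6]=[N+:3](/C)[O-:2]`, with C6 double-bonded to N3, a positive formal charge on N3 and a negative one on O2. The other is the alkyne `c1coc(C[C:7]#[CH:5])n1`. Its triple bond joins C5, which bears a hydrogen, to C7, which carries a methylene group leading to the oxazole ring. On each path two bonds form in the same step, and each of them joins an end of the nitrone to a carbon of the triple bond. The C6-N3 double bond drops to a single bond in both, and the C5-C7 triple bond drops to a double bond. The product of either path holds a five-membered ring of C6, N3, O2, C5 and C7. At the transition state, the reacting atoms form a ring of five atoms on either path.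

What has to be known next is which end meets which carbon. One possibility pairs C6 with the substituted carbon: `C/[CH:6]=[N+:3](/C)[O-:2].c1coc(C[C:7]#[CH:5])n1>>C[C@H:6]1[N:3](C)[O:2][CH:5]=[C:7]1Cc1ncco1`. Here C6-C7 and O2-C5 are the new bonds, the product is `C[C@@H]1C(Cc2ncco2)=CON1C`, and the name of the route is the substituted carbon at carbon path. The other possibility swaps the pairing: `C/[CH:6]=[N+:3](/C)[O-:2].c1coc(C[C:7]#[CH:5])n1>>C[C@@H:6]1[N:3](C)[O:2][C:7](Cc2ncco2)=[CH:5]1`. Its new bonds are C6-C5 and O2-C7, its product is `C[C@H]1C=C(Cc2ncco2)ON1C`, and its name is the substituted carbon at oxygen path.

The drawings settle which atoms pair up on each route, and they leave everything else open. Any claim about bonds and atoms needs a yardstick, and it is this: charges are IAO charges and bond orders are Wiberg bond orders in the IAO basis, at B3LYP-D3(BJ)/def2-SVP. Now the questions can be put. How far has each new bond come at its transition state? How high is each barrier? What differs between the two transition states?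

Take the new bonds of the route that joins C6 to C7. C6-C7 stands at 34% of its change in bond order at the transition state of the substituted carbon at carbon path, and O2-C5 stands at 31% of its change in bond order. Does the rival route look any different? C6-C5 stands at 35% of its change in bond order at the transition state of the substituted carbon at oxygen path, and O2-C7 stands at 28% of its change in bond order. Where does that place the saddle points along their paths? The transition state is early in both paths.

A saddle point also has a height. Before any height is trusted, its terms have to be on the table: here the level is ωB97M-V/def2-TZVP//B3LYP-D3(BJ)/def2-SVP in the gas phase, energies are told in electronic energy and a barrier is measured from the separated molecules, save where something else is named. Set side by side, from the substituted carbon at carbon path to the substituted carbon at oxygen path the barrier in electronic energy above the separated molecules at ωB97M-V/def2-TZVP//B3LYP-D3(BJ)/def2-SVP in the gas phase goes down by 1.3 kcal/mol, from 13.4 kcal/mol to 12.1 kcal/mol. As for the verdict, the substituted carbon at oxygen path is favoured over the substituted carbon at carbon path, of the paths computed. A careful reader then asks about the products of the two routes. The reaction energy in electronic energy between the separate, relaxed molecules of the two sides at ωB97M-V/def2-TZVP//B3LYP-D3(BJ)/def2-SVP in the gas phase on the substituted carbon at carbon path, -49.0 kcal/mol, is higher than that on the substituted carbon at oxygen path, -51.4 kcal/mol.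

What differs at the transition states themselves? Start with the carbon of the nitrone: the charge on C6 at the transition state of the substituted carbon at carbon path, -0.03 e, and that at the transition state of the substituted carbon at oxygen path, -0.02 e, are about the same. For its oxygen, the charge on O2 at the transition state of the substituted carbon at carbon path, -0.43 e, is more positive than that at the transition state of the substituted carbon at oxygen path, -0.46 e. The carbons of the triple bond remain, and the calculation shows C7 with a charge of -0.11 e at the transition state of the substituted carbon at carbon path and C5 with a charge of -0.16 e. The rival path shows C5 with a charge of -0.27 e at the transition state of the substituted carbon at oxygen path and C7 with a charge of 0.03 e.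

One question is left for the sceptic: what do the barriers look like at the level used for the geometries? The barrier in electronic energy above the separated molecules at B3LYP-D3(BJ)/def2-SVP in the gas phase on the substituted carbon at carbon path, 7.7 kcal/mol, is higher than that on the substituted carbon at oxygen path, 6.2 kcal/mol.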